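`COC/[N:2]=[C:3](\C)[O:6][C:1](C)=O`

Let us begin with what both reactions share. Each reactant has a carbon, C3, that bears a methyl group, a double bond to N2 and a single bond to O6, and O6 carries an acetyl group through its carbonyl carbon, C1. We draw the methoxymethyl case on the board: `COC/[N:2]=[C:3](\C)[O:6][C:1](C)=O>>COC[N:2]([C:3](C)=[O:6])[C:1](C)=O`. The acetyl group passes from O6 to N2. N2-C1 forms, O6-C1 breaks, C3-O6 rises to a double bond and C3-N2 drops to a single bond. The same four bonds change in the partner reaction, which starts from `CC(=O)O/C(C)=N/c1ccc(Cl)cc1`.

Now the one change. The group on N2 is methoxymethyl in one member and 4-chlorophenyl in the other. It stands directly on an atom that gains a bond. Two questions go up on the board. What does this swap do to the barrier? And what does it do to the bonds at the transition state?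

Before we put energies down, a word on how we count them: energies are given in electronic energy at ωB97M-V/def2-TZVP//B3LYP-D3(BJ)/def2-SVP in the gas phase, unless something else is named, and a barrier is counted from the reactant at its lowest located minimum. For the swap on N2, in the calculation, from the methoxymethyl member to the 4-chlorophenyl member the barrier in electronic energy above the reactant at its lowest located minimum at ωB97M-V/def2-TZVP//B3LYP-D3(BJ)/def2-SVP in the gas phase goes up by 2.3 kcal/mol, from 18.2 kcal/mol to 20.5 kcal/mol.

Now we look at each transition state in turn. Bond orders are Wiberg bond orders in the IAO basis, at B3LYP-D3(BJ)/def2-SVP. The group we swapped stands on N2. We begin with N2-C1, the new bond at that atom. How far has it come in each member, and how far have the forming and breaking bonds come on average? The two members are about the same in the mean share of their change in bond order that the two forming and breaking bonds have made and the share of its change in bond order that N2-C1 has made, all at the transition state.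

Then we cross to the other bond that C1 holds, O6-C1, the one that is lost in this step. How far has it come at each transition state? The share of its change in bond order that O6-C1 has made at the transition state of the 4-chlorophenyl member, 52%, is larger than that at the transition state of the methoxymethyl member, 45%. How evenly do the two bonds change? The synchronicity at the transition state of the methoxymethyl member, 0.92, is larger than that at the transition state of the 4-chlorophenyl member, 0.85. And where along the path does the saddle point sit? The transition state is central in both members.

Where does each step end? For the two ends, the calculation has it that the reaction energy in electronic energy between the separate, relaxed molecules of the two sides at ωB97M-V/def2-TZVP//B3LYP-D3(BJ)/def2-SVP in the gas phase for the methoxymethyl member, -17.6 kcal/mol, is lower than that for the 4-chlorophenyl member, -11.7 kcal/mol.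

We finish by going back to the two barriers as computed: the barrier in electronic energy above the reactant at its lowest located minimum at B3LYP-D3(BJ)/def2-SVP in the gas phase for the 4-chlorophenyl member, 17.8 kcal/mol, is higher than that for the methoxymethyl member, 16.4 kcal/mol.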